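The ring of atoms in which the bonds change, in `COC(=O)C[N:9]=[N+:1]=[N-:8].Fc1cc(F)cc([C:7]#[N:2])c1>>COC(=O)C[n:9]1[n:1][n:8][n:2][c:7]1-c1cc(F)cc(F)c1`, has five members at the saddle point: N9, N1 and N8 of the azide, and C7 and N2 of the cyano group. As drawn, from left to right, this step is a 1,3-dipolar cycloaddition of an organic azide to a cyano group. The structures show what has to happen. N9 carries the methylene group next to the ester, N8 is the terminal nitrogen of the azide, and C7 carries the difluorophenyl ring. Two bonds form, N9-C7 and N8-N2, and they close the five-membered ring of the product `COC(=O)C[n:9]1[n:1][n:8][n:2][c:7]1-c1cc(F)cc(F)c1`, which holds four nitrogen atoms and C7. N1 stays bonded to N9 and N8, and C7 stays bonded to N2.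

The saddle point and the minima on both sides were optimised at B3LYP-D3(BJ)/def2-SVP in gas phase; each further level named below is a single point on those geometries. How high is the barrier to the two new bonds, and how much energy lies between the two sides? How far do these numbers differ from one level to the next? The level is B3LYP-D3(BJ)/def2-SVP in the gas phase, the energies are given in electronic energy and a barrier is counted from the separated molecules, unless something else is named. For the step itself the calculation finds an 18.2 kcal/mol barrier in electronic energy above the separated molecules at B3LYP-D3(BJ)/def2-SVP in the gas phase. Between its two sides stands a reaction energy of -33.9 kcal/mol in electronic energy between the separate, relaxed molecules of the two sides at B3LYP-D3(BJ)/def2-SVP in the gas phase.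

The names of the levels suggest an order: first the same functional and basis set with the dispersion correction removed, then another functional on the same basis set, then a third functional on another basis set. The first single point returns a 27.7 kcal/mol barrier in electronic energy above the separated molecules at B3LYP/def2-SVP//B3LYP-D3(BJ)/def2-SVP in the gas phase. For the two sides it has a reaction energy of -27.0 kcal/mol in electronic energy between the separate, relaxed molecules of the two sides at B3LYP/def2-SVP//B3LYP-D3(BJ)/def2-SVP in the gas phase. Going from B3LYP-D3(BJ)/def2-SVP to B3LYP/def2-SVP//B3LYP-D3(BJ)/def2-SVP, in electronic energy in the gas phase, raises the barrier, counted from the separated molecules, by 9.5 kcal/mol. The second single point comes to a 21.3 kcal/mol barrier in electronic energy above the separated molecules at ωB97X-D/def2-SVP//B3LYP-D3(BJ)/def2-SVP in the gas phase. Its figure for the two sides is a reaction energy of -40.6 kcal/mol in electronic energy between the separate, relaxed molecules of the two sides at ωB97X-D/def2-SVP//B3LYP-D3(BJ)/def2-SVP in the gas phase. Going from B3LYP-D3(BJ)/def2-SVP to ωB97X-D/def2-SVP//B3LYP-D3(BJ)/def2-SVP, in electronic energy in the gas phase, raises the barrier, counted from the separated molecules, by 3.1 kcal/mol. On the other basis set, the calculation arrives at a 23.8 kcal/mol barrier in electronic energy above the separated molecules at ωB97M-V/def2-TZVP//B3LYP-D3(BJ)/def2-SVP in the gas phase. The two sides there are separated by a reaction energy of -34.5 kcal/mol in electronic energy between the separate, relaxed molecules of the two sides at ωB97M-V/def2-TZVP//B3LYP-D3(BJ)/def2-SVP in the gas phase. Going from B3LYP-D3(BJ)/def2-SVP to ωB97M-V/def2-TZVP//B3LYP-D3(BJ)/def2-SVP, in electronic energy in the gas phase, raises the barrier, counted from the separated molecules, by 5.6 kcal/mol.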